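The forecaster's opening thought on seeing `C[C:3]#[N+:5][CH2-:9].COC(=O)[CH:6]=[CH2:1]>>COC(=O)[C@@H:6]1[C:3](C)=[N:5][CH2:9][CH2:1]1` went to the carbon with the formal minus charge and to the bare methylene end of the double bond. The step drawn here, read from left to right, is a 1,3-dipolar cycloaddition of a nitrile ylide to an alkene. Partner A is `[CH2-:9][N+:5]#[C:3]C`, which bears C3, N5 and C9, and partner B is `[CH2:1]=[CH:6]C(=O)OC`, which bears C1 and C6. Two new bonds form, C3-C6 and C9-C1. The drawn product holds a five-membered ring with a carbon-nitrogen double bond, and the ring carries a methyl group and the ester group.

The forecaster reasoned that partner A should be an electron-rich dipole with a high-lying occupied orbital. Partner B should be the electron-poor side, and donation from partner A into its empty orbital was expected to dominate. The forecaster judged that the largest coefficient of that empty orbital should sit on C1. C9 was thought to be the nucleophilic end of the dipole, probably mistakenly, since in a nitrile ylide that end is usually the nitrile carbon, here C3. The forecaster concluded that C9-C1 should be clearly shorter than C3-C6 at the transition state. C3-C6 would join the supposedly less nucleophilic carbon C3 to the ester-bearing carbon C6, and it was expected to be the longer of the two. The forecaster reasoned that the transition state should come early because the dipole should be so reactive and ring formation should release so much energy. The forecaster thought the electronic barrier should be low. Bringing two molecules together should cost considerable entropy at room temperature, and that cost should carry the free-energy barrier above the electronic one.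

Now to the calculation, starting with the two bonds that must form. The optimised structure has C3-C6 at 2.54 Å at the transition state. The forecast of 2.72 Å for C3-C6 proved 0.18 Å too long. At the other ring closure, the same structure has C9-C1 at 2.54 Å. The forecast of 2.22 Å for C9-C1 proved 0.32 Å too short. Side by side, C3-C6 at the transition state, 2.54 Å, and C9-C1, 2.54 Å, are about the same. The finished ring supplies the yardstick, with C3-C6 at 1.54 Å at the product end of the path and C9-C1 at 1.55 Å.

Distances are one measure, and electrons give another. For that second measure, bond orders are Wiberg bond orders in the IAO basis and charges are IAO charges, at B3LYP-D3(BJ)/def2-SVP. The optimised structure carries a C3-C6 bond order of 0.14 at the transition state and a C9-C1 bond order of 0.23. Within the two partners it has a C6-C1 bond order of 1.68 and a C9-N5 bond order of 1.42. C3-C6 stands at 14% of its change in bond order, and C9-C1 stands at 23% of its change in bond order. On average the two forming bonds stand at 18% of their change in bond order. The blind forecast that the transition state would be early holds: the transition state is early. Between the two molecules, partner A has given up 0.19 e of charge at the transition state, and partner B has taken up 0.19 e of charge at the transition state.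

The energies come next. Here the level is ωB97M-V/def2-TZVP//B3LYP-D3(BJ)/def2-SVP in the gas phase, energies are told in free energy (harmonic, 1 M) and a barrier is measured from the separated molecules, save where something else is named. Each molecule pays to take on its shape in the reacting pair, and on that cost the electronic distortion energy of partner A at B3LYP-D3(BJ)/def2-SVP in the gas phase, 9.3 kcal/mol, is larger than that of partner B, 2.3 kcal/mol. Against it stands an electronic interaction energy of -15.6 kcal/mol between the two distorted partners at the transition state at B3LYP-D3(BJ)/def2-SVP in the gas phase. For the step as a whole, the calculation has a reaction energy that comes to -60.7 kcal/mol in free energy (harmonic, 1 M) between the separate, relaxed molecules of the two sides at ωB97M-V/def2-TZVP//B3LYP-D3(BJ)/def2-SVP in the gas phase. The climb itself remains, level by level. The barrier in free energy (harmonic, 1 M) above the separated molecules in the gas phase, always with the saddle point and the minima on both sides as optimised at B3LYP-D3(BJ)/def2-SVP, comes to 7.4 kcal/mol at B3LYP-D3(BJ)/def2-SVP, 14.2 kcal/mol at B3LYP/6-31G(d), 7.0 kcal/mol at B3LYP-D3(BJ)/6-31G(d), 10.0 kcal/mol at ωB97X-D/def2-SVP and 11.0 kcal/mol at ωB97M-V/def2-TZVP. The blind forecast of 16.0 kcal/mol for the barrier in free energy (harmonic, 1 M) above the separated molecules at ωB97M-V/def2-TZVP//B3LYP-D3(BJ)/def2-SVP in the gas phase proved 5.0 kcal/mol too high.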